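`CC(C)(C)/[CH:6]=[CH:1]/[C:7](=[OH+])[C:8](C(F)(F)F)=[CH2:9]`

At the reactant end of the path no bond has started to change, and no ring is present: the atoms that matter form an open chain, in the order C6, C1, C7, C8, C9. The reaction as drawn is `CC(C)(C)/[CH:6]=[CH:1]/[C:7](=[OH+])[C:8](C(F)(F)F)=[CH2:9]>>CC(C)(C)[C@H:6]1[CH2:9][C+:8](C(F)(F)F)[C:7](O)=[CH:1]1`.

As drawn, from left to right, this step is a Nazarov cyclisation.

The left-hand structure reads as follows. C7 stands in the middle of the chain and bears an oxygen atom that carries one hydrogen and the positive formal charge. On one side of C7, C1 is double-bonded to C6; each of these two carbons has one hydrogen, and C6 also bears a tert-butyl group. On the other side, C8 is double-bonded to C9; C8 bears the trifluoromethyl group, and C9 is a methylene end. Two carbon-carbon double bonds thus flank the charged centre at C7.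

The right-hand structure holds a five-membered ring of carbon atoms. Its atoms run C6, C9, C8, C7, C1, so the two ends of the chain have met, and C9-C6 is the new bond. C9-C8 drops to a single bond, C1-C6 drops to a single bond, and C1-C7 rises to a double bond. The positive formal charge now stands on C8, which keeps the trifluoromethyl group, and the oxygen on C7 is a neutral hydroxyl group. C6 keeps the tert-butyl group and has become a stereocentre.

Energies and bond orders now take up the story. Unless something else is named, an energy here is an electronic energy at B3LYP-D3(BJ)/def2-SVP in the gas phase, and a barrier is counted from the minimum at the reactant end of the path. The bond orders are of Wiberg's kind, in the IAO basis. Along the path the bonds change in one stage.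

The two atoms to look at are C9 and C6, the ends of the chain. At 25% of the stretch of the path in which the bonds change the electronic energy at B3LYP-D3(BJ)/def2-SVP in the gas phase is 15.3 kcal/mol above the minimum at the reactant end of the path, with C9-C6 at 2.46 Å (bond order 0.13).

Where does the transition state lie? The transition state lies at 57% of the stretch of the path in which the bonds change.

How close do C9 and C6 stand at that saddle point? At 57% of the stretch of the path in which the bonds change the electronic energy at B3LYP-D3(BJ)/def2-SVP in the gas phase is 21.5 kcal/mol above the minimum at the reactant end of the path, with C9-C6 at 2.02 Å (bond order 0.47).

How far has the bond change come there? Judged by how far the bond change has come at the transition state, 46% (under 40% early, over 60% late), the transition state is central; the per cent of the stretch says where it lies on the way, which is another measure.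

How high is the pass? The calculation finds a 21.5 kcal/mol barrier in electronic energy above the minimum at the reactant end of the path at B3LYP-D3(BJ)/def2-SVP in the gas phase. Beside it stands a 20.5 kcal/mol barrier in electronic energy above the minimum at the reactant end of the path at ωB97M-V/def2-TZVP//B3LYP-D3(BJ)/def2-SVP in the gas phase.

The bond to look at again is C9-C6. At 99% of the stretch of the path in which the bonds change the electronic energy at B3LYP-D3(BJ)/def2-SVP in the gas phase is 10.3 kcal/mol above the minimum at the reactant end of the path, with C9-C6 at 1.57 Å (bond order 0.94). At 99% of that stretch the path is not yet at its end: the energy there lies 5.6 kcal/mol above the minimum at the product end of the path. The step carries a reaction energy of 4.7 kcal/mol in electronic energy between the minima at the two ends of the path at B3LYP-D3(BJ)/def2-SVP in the gas phase.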